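I start with the two molecules as drawn. The diene is `[CH2:9]=[CH:3]/[CH:6]=[CH:1]/Cl`. Chlorine sits on C1, and the chain runs on through C6 and C3 to the methylene end C9. The other molecule is `O=C/[CH:8]=[CH:4]/c1ccco1`. Its alkene carbon C8 carries the aldehyde group, and C4 carries the furan ring.

Which bonds must change? C9-C8 forms and C1-C4 forms. C3-C6 rises to a double bond. C9-C3 drops to a single bond, C6-C1 drops to a single bond, C8-C4 drops to a single bond. The reacting atoms close a ring of six atoms at the transition state, endo, with the diene s-cis. The product is `O=C[C@@H]1CC=C[C@H](Cl)[C@H]1c1ccco1`.

How high is the climb, judged from the structures alone? The forecaster reasoned that chlorine on the diene would do hardly anything to speed the reaction. It thought that the aldehyde group should help the alkene accept electrons. The forecaster argued that the furan ring should give up its conjugation with the alkene when the ring closes. It expected both molecules to pay for lost conjugation, and it expected the heat released to stay under that of an unsubstituted case. The forecaster judged that the barrier should be that of a cycloaddition with only middling help from its groups.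

Now I need an energy, and I fix the convention once: what follows is electronic energy at ωB97M-V/def2-TZVP on geometries from B3LYP-D3(BJ)/def2-SVP in the gas phase wherever nothing else is named, with each barrier counted from the separated molecules.

For this saddle point the calculation gives a barrier in electronic energy above the separated molecules at ωB97M-V/def2-TZVP//B3LYP-D3(BJ)/def2-SVP in the gas phase that comes to 18.3 kcal/mol. The blind forecast of 23.0 kcal/mol for the barrier in electronic energy above the separated molecules at ωB97M-V/def2-TZVP//B3LYP-D3(BJ)/def2-SVP in the gas phase came out 4.7 kcal/mol too high.

Next I ask where the product lies, and I get a reaction energy in electronic energy between the separate, relaxed molecules of the two sides at ωB97M-V/def2-TZVP//B3LYP-D3(BJ)/def2-SVP in the gas phase that comes to -40.9 kcal/mol. On that side, the blind forecast of -24.0 kcal/mol for the reaction energy in electronic energy between the separate, relaxed molecules of the two sides at ωB97M-V/def2-TZVP//B3LYP-D3(BJ)/def2-SVP in the gas phase came out 16.9 kcal/mol too high.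

The same geometries can be put through other levels. Side by side: with the saddle point and the minima on both sides kept as optimised at B3LYP-D3(BJ)/def2-SVP, the barrier in electronic energy above the separated molecules in the gas phase comes to 11.9 kcal/mol at B3LYP-D3(BJ)/def2-SVP, 9.9 kcal/mol at PBE0-D3(BJ)/def2-SVP, 18.7 kcal/mol at ωB97X-D/6-311+G(d,p), 21.2 kcal/mol at ωB97X-D/def2-TZVP and 18.3 kcal/mol at ωB97M-V/def2-TZVP.

I take each shift against the geometry's own level. In electronic energy in the gas phase, the change from B3LYP-D3(BJ)/def2-SVP to PBE0-D3(BJ)/def2-SVP//B3LYP-D3(BJ)/def2-SVP lowers the barrier, counted from the separated molecules, by 1.9 kcal/mol. In electronic energy in the gas phase, the change from B3LYP-D3(BJ)/def2-SVP to ωB97X-D/6-311+G(d,p)//B3LYP-D3(BJ)/def2-SVP raises the barrier, counted from the separated molecules, by 6.8 kcal/mol. In electronic energy in the gas phase, the change from B3LYP-D3(BJ)/def2-SVP to ωB97X-D/def2-TZVP//B3LYP-D3(BJ)/def2-SVP raises the barrier, counted from the separated molecules, by 9.3 kcal/mol.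

The medium comes at the end. Going from the gas phase to a conductor-like polarizable continuum model of toluene at B3LYP-D3(BJ)/def2-SVP, in electronic energy, moves the barrier, counted from the separated molecules, by 1.0 kcal/mol, which counts as about the same. Going from the gas phase to the SMD (solvation model based on density) continuum model of toluene at B3LYP-D3(BJ)/def2-SVP, in electronic energy, raises the barrier, counted from the separated molecules, by 1.5 kcal/mol. For the second solvent, going from the gas phase to a conductor-like polarizable continuum model of acetonitrile at B3LYP-D3(BJ)/def2-SVP, in electronic energy, raises the barrier, counted from the separated molecules, by 1.9 kcal/mol. Going from the gas phase to the SMD (solvation model based on density) continuum model of acetonitrile at B3LYP-D3(BJ)/def2-SVP, in electronic energy, raises the barrier, counted from the separated molecules, by 1.8 kcal/mol.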